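The forecaster could see the two drawn molecules, the list of bonds that change, and the question put to it. No energy, no distance and no bond order of the calculation lay before it.

What do the drawings show? To name the two, partner A is `[CH2:3]=[N+:4](C)[N-:2]C(=O)c1ccccc1`, which bears N2, C3 and N4, and partner B is `[CH:5]#[CH:1]`, which bears C1 and C5. In partner A the cationic N4 carries a methyl group and the methylene carbon C3, and it is joined to the anionic N2, which bears the benzoyl group. Partner B is two carbon atoms with one hydrogen each. C3-C5 forms and N2-C1 forms, and the product `CN1CC=CN1C(=O)c1ccccc1` is a five-membered ring.

How high did the barrier look from there? The forecaster reasoned that a dipole of this kind is fairly reactive. It reasoned that the alkyne carries no helping group, that its empty orbital lies high, and that bending a linear molecule costs energy. The forecaster thought that the benzoyl group spreads the negative charge of N2 onto the carbonyl oxygen, and that this would add somewhat to the barrier.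

How long should the two new bonds be at the saddle point? The forecaster argued that the acyl group ties up the electron density at N2, so the carbon end C3 should be the more engaged one. It expected C3-C5 to be the shorter contact and N2-C1 the longer.

Where on the path should the saddle point lie? The forecaster reasoned that the alkyne would already be bent there while both contacts would still be long. It assumed that the heat set free would be moderate, so it guessed a central transition state.

Now the geometry of the optimised saddle point. At the carbon end the calculation finds a C3-C5 distance of 2.17 Å at the transition state. The forecast of 2.25 Å for C3-C5 was 0.08 Å too long, which counts as a hit.

At the nitrogen end the same structure has an N2-C1 distance of 2.39 Å. For this contact, the forecast of 2.35 Å for N2-C1 was 0.04 Å too short, which counts as a hit.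

Next the height of the climb. As a convention for what comes now, energies are given in enthalpy at M06-2X/def2-TZVP//B3LYP-D3(BJ)/def2-SVP in the gas phase, unless something else is named, and a barrier is counted from the separated molecules. The two distorted partners are treated apart, and the electronic distortion energy of partner A at B3LYP-D3(BJ)/def2-SVP in the gas phase, 13.1 kcal/mol, is larger than that of partner B, 7.8 kcal/mol. Set against these costs is an electronic interaction energy of -15.4 kcal/mol between the two distorted partners at the transition state at B3LYP-D3(BJ)/def2-SVP in the gas phase. The saddle point itself lies at a 5.4 kcal/mol barrier in electronic energy above the separated molecules at B3LYP-D3(BJ)/def2-SVP in the gas phase. At the level asked about, the computed result is a 10.2 kcal/mol barrier in enthalpy above the separated molecules at M06-2X/def2-TZVP//B3LYP-D3(BJ)/def2-SVP in the gas phase. The blind forecast of 18.0 kcal/mol for the barrier in enthalpy above the separated molecules at M06-2X/def2-TZVP//B3LYP-D3(BJ)/def2-SVP in the gas phase was 7.8 kcal/mol too high.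

What does ring closure set free? The product side comes with a -55.3 kcal/mol reaction energy in enthalpy between the separate, relaxed molecules of the two sides at M06-2X/def2-TZVP//B3LYP-D3(BJ)/def2-SVP in the gas phase.

How far have the bonds come at the saddle point? In what is said next, charges are IAO charges and bond orders are Wiberg bond orders in the IAO basis, at B3LYP-D3(BJ)/def2-SVP. Along the carbon contact, C3-C5 has covered 34% of the way to its product bond order at the transition state, and N2-C1 has covered 18% of the way to its product bond order. Over both, on average the two forming bonds stand at 26% of their change in bond order. The bond within partner B keeps a bond order of 2.60 for C5-C1. As to the place of the saddle point on the path, the blind forecast that the transition state would be central does not hold: the saddle point is early.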